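Six reacting atoms make up the ring in which the bonds change, and the step as drawn is `Br[C:8]([CH:1]=[CH2:5])=[CH2:4].FC(F)(F)c1cccc([CH:2]=[O:7])c1>>FC(F)(F)c1cccc([C@@H:2]2[CH2:5][CH:1]=[C:8](Br)[CH2:4][O:7]2)c1`. As drawn, from left to right, this step is a hetero-Diels-Alder reaction of a diene with a heterodienophile. Going round that ring, the atoms are C5, C1, C8, C4, O7 and C2. Two bonds form: C5-C2 forms, and C4-O7 forms. C2-O7 drops to a single bond, C5-C1 drops to a single bond, C8-C4 drops to a single bond, and C1-C8 rises to a double bond. The bromine stays on C8, and the benzene ring with its trifluoromethyl group stays on C2. The transition state is exo.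

How high is the barrier of this step? A sceptic asks what has to be known before that question has an answer. Which kind of energy is meant, and how far does the number move from one kind to the next? The convention comes first: the level is ωB97M-V/def2-TZVP//B3LYP-D3(BJ)/def2-SVP in the gas phase, the energies are given in electronic energy and a barrier is counted from the separated molecules, unless something else is named. On that footing, the step faces a 27.5 kcal/mol barrier above the separated molecules, in electronic energy at ωB97M-V/def2-TZVP//B3LYP-D3(BJ)/def2-SVP in the gas phase.

Zero-point energy is the vibrational energy that a molecule keeps even in its lowest vibrational state. What does that term do to the number? Going from electronic energy to electronic energy with zero-point energy at B3LYP-D3(BJ)/def2-SVP in the gas phase raises the barrier, counted from the separated molecules, by 1.7 kcal/mol. The step then faces a 29.2 kcal/mol barrier above the separated molecules, in electronic energy with zero-point energy at ωB97M-V/def2-TZVP//B3LYP-D3(BJ)/def2-SVP in the gas phase.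

Enthalpy is the next kind to check. Here the step faces a 28.5 kcal/mol barrier above the separated molecules, in enthalpy at ωB97M-V/def2-TZVP//B3LYP-D3(BJ)/def2-SVP in the gas phase. Going from electronic energy to enthalpy at B3LYP-D3(BJ)/def2-SVP in the gas phase moves the barrier, counted from the separated molecules, by 1.0 kcal/mol: the two values count as about the same.

And free energy? Going from electronic energy to free energy (harmonic, 1 atm) at B3LYP-D3(BJ)/def2-SVP in the gas phase raises the barrier, counted from the separated molecules, by 15.0 kcal/mol. The step now faces a 42.5 kcal/mol barrier above the separated molecules, in free energy (harmonic, 1 atm) at ωB97M-V/def2-TZVP//B3LYP-D3(BJ)/def2-SVP in the gas phase.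

Does the treatment of the low modes matter? With the low modes after Grimme, the step faces a 43.8 kcal/mol barrier above the separated molecules, in free energy (low modes after Grimme, 1 atm) at ωB97M-V/def2-TZVP//B3LYP-D3(BJ)/def2-SVP in the gas phase. Going from electronic energy to free energy (low modes after Grimme, 1 atm) at B3LYP-D3(BJ)/def2-SVP in the gas phase raises the barrier, counted from the separated molecules, by 16.3 kcal/mol.

One choice remains open, the standard state, and both treatments need an answer. The harmonic treatment brings a 40.6 kcal/mol barrier above the separated molecules, in free energy (harmonic, 1 M) at ωB97M-V/def2-TZVP//B3LYP-D3(BJ)/def2-SVP in the gas phase. The treatment after Grimme brings a 41.9 kcal/mol barrier above the separated molecules, in free energy (low modes after Grimme, 1 M) at ωB97M-V/def2-TZVP//B3LYP-D3(BJ)/def2-SVP in the gas phase.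

Where does the step lead, once the ring has closed? The calculation finds a reaction energy that comes to -18.6 kcal/mol between the minima at the two ends of the path, in electronic energy at B3LYP-D3(BJ)/def2-SVP in the gas phase. The step also has a reaction energy that comes to -22.4 kcal/mol between the minima at the two ends of the path, in electronic energy at ωB97M-V/def2-TZVP//B3LYP-D3(BJ)/def2-SVP in the gas phase.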